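Let us look at what is drawn. The reactant `FC(F)(F)[C:9]([CH2:7][CH2:1][CH:8]=[CH2:2])=[CH2:5]` is a chain of six reacting carbons, C2, C8, C1, C7, C9 and C5, with a double bond at each end of the chain. C9 carries the trifluoromethyl group; C8 carries only a hydrogen. C1 and C7 are the two methylene carbons in the middle, and C2 and C5 are the two methylene ends.

Which bonds must change? C2-C5 forms and C1-C7 breaks. C8-C1 rises to a double bond and C7-C9 rises to a double bond. C2-C8 drops to a single bond and C9-C5 drops to a single bond. At the transition state the reacting atoms form a ring of six atoms, and its shape is a boat. Write out the product, `C=CCCC(=C)C(F)(F)F`, and you see the same compound as the reactant, with the trifluoromethyl group still on C9.

What would you expect from that, with no computer at hand? A forecaster who saw only the structures reasoned that equal reactant and product should put the transition state in the middle of the path. It reasoned that a cyclic shift of this type should run in one stage. The forecaster argued that the likeness of the two ends should let neither bond change decidedly earlier than the other, so it guessed that they would change together. The forecaster thought that the trifluoromethyl group on C9 would disturb this only mildly and would not break the step into two. For the height, the forecaster reasoned that eclipsing in the boat should make the barrier costly.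

Now walk along the path. Two conventions are needed. For the energies, unless something else is named, an energy here is an electronic energy at B3LYP-D3(BJ)/def2-SVP in the gas phase, and a barrier is counted from the minimum at the reactant end of the path. For the bonds, by bond order is meant the Wiberg bond order in the IAO basis, by charge the IAO charge.

Stop on the reactant side and look at the two bonds across the ring, the one between the methylene ends and the one between the middle carbons: 25% into the stretch of the path in which the bonds change, the electronic energy at B3LYP-D3(BJ)/def2-SVP in the gas phase stands at 28.1 kcal/mol above the minimum at the reactant end of the path; C2-C5 is 2.41 Å long (bond order 0.14), C1-C7 is 1.88 Å long (0.78).

Where is the top? The calculation gives this: the transition state comes at 50% of the stretch of the path in which the bonds change. On the position, the blind forecast that the transition state would be central holds: judged by how far the bond changes have come, the transition state is central. How high is it there? The calculation gives a barrier of 37.1 kcal/mol in electronic energy above the minimum at the reactant end of the path at B3LYP-D3(BJ)/def2-SVP in the gas phase. On the same geometry it also gives a barrier of 43.5 kcal/mol in electronic energy above the minimum at the reactant end of the path at ωB97M-V/def2-TZVP//B3LYP-D3(BJ)/def2-SVP in the gas phase. On the height, the blind forecast of 44.0 kcal/mol for the barrier in electronic energy above the minimum at the reactant end of the path at B3LYP-D3(BJ)/def2-SVP in the gas phase came out 6.9 kcal/mol too high.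

Do the two bonds across the ring change at one time? The calculation finds that C1-C7 is half changed at 46% of the stretch of the path in which the bonds change, and that C2-C5 is half changed at 54% of that stretch. On the sequence, the blind forecast that the two bonds would change together along the path has the numbers leaning against it: they put the breaking of C1-C7 ahead of the forming of C2-C5, though not by enough on every measure for a firm call. On the shape of the path, the forecast that the path would run in one stage holds: the path runs in one stage.

Now go on to the product end and look at the same two bonds once again: 95% into the stretch of the path in which the bonds change, the electronic energy at B3LYP-D3(BJ)/def2-SVP in the gas phase stands at 16.3 kcal/mol above the minimum at the reactant end of the path; C2-C5 is 1.66 Å long (bond order 0.91), C1-C7 is 2.58 Å long (0.05).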